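`c1cc([C:9](/[CH:1]=[CH:5]\[CH:8]=[CH2:7])=[CH2:6])ccn1>>c1cc([C:9]2=[CH:1][CH:5]=[CH:8][CH2:7][CH2:6]2)ccn1`

`c1ccc(O[C:9](/[CH:1]=[CH:5]\[CH:8]=[CH2:7])=[CH2:6])cc1>>c1ccc(O[C:9]2=[CH:1][CH:5]=[CH:8][CH2:7][CH2:6]2)cc1`

One class holds both reactions shown: taken from left to right as drawn, either one is a 6 pi electrocyclic ring closure.

The same six carbons run through both reactions, in the order C6, C9, C1, C5, C8, C7. On the left-hand side of the 4-pyridyl member and of the phenoxy member they form an open chain with three double bonds, and C6 and C7 are its two methylene ends. On the right-hand side of each stands a six-membered carbon ring with two double bonds. The right-hand side has one bond that the left-hand side lacks: C7-C6, the new bond that joins the two chain ends and closes the ring. The double bonds C9-C6, C5-C1 and C7-C8 are gone; each drops to a single bond. C1-C9 and C8-C5 each rises to a double bond. The one group that changes stands on C9. In the 4-pyridyl member it is a pyridine ring, joined through the carbon opposite its nitrogen. In the phenoxy member it is an oxygen carrying a benzene ring, and that oxygen is the atom on C9. On both sides of both reactions, the group sits directly on C9, an atom whose bonds change.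

Reaction energies are ranked with their signs, the more negative being the lower, and not ranked at 1.0 kcal/mol or less apart; neither the kind of energy nor the medium changes: each number is an electronic reaction energy in the gas phase; either member's reaction energy is a difference between the reactant and the product, each at its lowest located minimum: right-hand side less left-hand side; the structures of reactants and products were optimised once, at B3LYP-D3(BJ)/def2-SVP, and both levels use them.

The reaction energies at B3LYP-D3(BJ)/def2-SVP are -22.1 kcal/mol (the 4-pyridyl member) and -19.0 kcal/mol (the phenoxy member), so that the 4-pyridyl member lies 3.1 kcal/mol lower.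

For the reaction energy at B3LYP-D3(BJ)/def2-TZVP the calculation returns -18.5 kcal/mol for the 4-pyridyl member and -16.0 kcal/mol for the phenoxy member; the two differ by 2.5 kcal/mol, with the 4-pyridyl member the lower.

The difference, the phenoxy member's reaction energy less the 4-pyridyl member's, is what a formal exchange would cost or give: the phenoxy member's reaction forwards together with the 4-pyridyl member's backwards.

On going from B3LYP-D3(BJ)/def2-SVP to B3LYP-D3(BJ)/def2-TZVP the reaction energy of the 4-pyridyl member shifts by +3.6 kcal/mol, the one of the phenoxy member by +3.0 kcal/mol; the difference reads +3.1 kcal/mol at B3LYP-D3(BJ)/def2-SVP and +2.5 kcal/mol at B3LYP-D3(BJ)/def2-TZVP and so changes by 0.6 kcal/mol.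

For 108 pairs from 88 reactions of the class, the median shift of a reaction energy is 3.0 kcal/mol in size, the median change of a difference 0.5 kcal/mol; eight in ten differences change by 0.8 kcal/mol or less; 81 pairs can be ranked at B3LYP-D3(BJ)/def2-SVP, and at B3LYP-D3(BJ)/def2-TZVP the ranking is unchanged in 63, reversed in none and lost, as too close, in 18; this pair was itself counted.

On a further pair from this class, carry the difference at B3LYP-D3(BJ)/def2-SVP over unchanged; eight times out of ten the difference at B3LYP-D3(BJ)/def2-TZVP lies within 0.8 kcal/mol of that; the ranking is kept in 63 of 81 ranked pairs; one reaction energy alone shifts by 3.0 kcal/mol in the median, at least double the 0.5 kcal/mol of a difference; agreement between the two settings is counted; the accuracy of either level is a separate matter.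

This pair's own difference changes by 0.6 kcal/mol between the two settings, within the rule's 0.8 kcal/mol; the 4-pyridyl member stays the lower member, at B3LYP-D3(BJ)/def2-SVP and at B3LYP-D3(BJ)/def2-TZVP.

How often such an estimate holds was counted on some computed cases of the class; for further cases it may hold less often.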